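`C[Si](C)(C)/[C:9]([C:2](C)=[CH2:3])=[CH:1]/[CH3:8]`

H8-C8 has to break and H8-C3 has to form: that much is plain from the reaction as drawn, `C[Si](C)(C)/[C:9]([C:2](C)=[CH2:3])=[CH:1]/[CH3:8]>>C[Si](C)(C)/[C:9](=[C:2](\C)[CH3:3])[CH:1]=[CH2:8]`. The step drawn here, read from left to right, is a [1,5]-sigmatropic hydrogen shift. Trust nothing uncounted, so read the labels along the chain. C8 is the methyl carbon on C1. C1 is joined by a double bond to C9, and C9 bears the silicon with its three methyl groups. C9 is joined by a single bond to C2. C2 bears a methyl group of its own and is joined by a double bond to C3, a methylene end. The chain therefore runs C8, C1, C9, C2, C3, and H8 has to travel from one end of these five carbons to the other.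

A check on the hydrogens: C8 carries three on the left of the arrow and two on the right, while C3 carries two on the left and three on the right. The drawn product also demands a new pattern in the chain. C8-C1 rises to a double bond, and so does C9-C2. C1-C9 drops to a single bond, and so does C2-C3. The silicon with its methyl groups stays on C9 on both sides of the arrow.

Numbers need their terms pinned down: what follows is electronic energy at B3LYP-D3(BJ)/def2-SVP in the gas phase, with each barrier counted from the minimum at the reactant end of the path, wherever nothing else is named. The bond orders are of Wiberg's kind, in the IAO basis.

Look at H8 on its two carbons. How far does it stand from C3, and from C8? The point at 4% of the stretch of the path in which the bonds change has an electronic energy at B3LYP-D3(BJ)/def2-SVP in the gas phase of 16.1 kcal/mol above the minimum at the reactant end of the path, with 2.01 Å for H8-C3 (bond order 0.05), 1.11 Å for H8-C8 (0.90).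

How high is the transition state that H8 has to pass? The calculation gives a barrier of 35.9 kcal/mol in electronic energy above the minimum at the reactant end of the path at B3LYP-D3(BJ)/def2-SVP in the gas phase. Beside it stands a barrier of 40.4 kcal/mol in electronic energy above the minimum at the reactant end of the path at ωB97M-V/def2-TZVP//B3LYP-D3(BJ)/def2-SVP in the gas phase.

And where on the path does that transition state lie? 49% of the stretch of the path in which the bonds change lies before the transition state. Judged by how far the bond changes have come at the transition state, 50% on average (under 40% early, over 60% late), the transition state is central; the per cent of the stretch says where it lies on the way, which is another measure. The path runs in one stage.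

Back to H8, then, and its two carbons. How far does it now stand from C3, and from C8? The point at 96% of the stretch of the path in which the bonds change has an electronic energy at B3LYP-D3(BJ)/def2-SVP in the gas phase of 17.1 kcal/mol above the minimum at the reactant end of the path, with 1.11 Å for H8-C3 (bond order 0.89), 2.03 Å for H8-C8 (0.05). The path goes on beyond the point at 96% of that stretch: the energy there is still 14.5 kcal/mol above the minimum at the product end of the path. The step has a reaction energy that comes to 2.6 kcal/mol in electronic energy between the minima at the two ends of the path at B3LYP-D3(BJ)/def2-SVP in the gas phase.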